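In `c1c(C(Oc2c[n:2]c3c(c2)ncn3C)=O)cccc1.C(=C)[CH2:9][Br:6]>>n1(C)c2c(cc(OC(=O)c3ccccc3)c[n+:2]2[CH2:9]C=C)nc1.[Br-:6]`, N2 of the substrate is the ring nitrogen of a six-membered ring that is fused to a five-membered ring with two nitrogens. The neighbours of N2 are an unsubstituted ring carbon and the fusion carbon, which carries the methylated nitrogen of the five-membered ring. The ester group, a benzoate, stands on the next ring carbon beyond that unsubstituted neighbour. In the allyl bromide, C9 is a methylene carbon that carries Br6 and the vinyl group. The drawing shows a halide displacement at carbon by the ring nitrogen of a pyridine-type ring. Two bonds change: N2-C9 forms and C9-Br6 breaks. The ester group and the carbon-carbon double bond of the allyl bromide are drawn unchanged on both sides. In the product, N2 bears a formal positive charge and Br6 is a bromide anion.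

How long are N2-C9 and C9-Br6 at the saddle, and how close to a straight line do N2, C9 and Br6 lie there? The optimised structure has 1.94 Å for N2-C9 and 2.59 Å for C9-Br6 at the saddle, with N2-C9-Br6 at 161° in the transition state. Beside these stand a C9-Br6 distance of 1.96 Å in the path's first minimum and an N2-C9 distance of 1.49 Å at the path's end.

Bonding and charge come next: the charges and the Wiberg bond orders were computed with GFN2-xTB. What bond orders do the two changing bonds have in the saddle-point structure? The calculation assigns a bond order of 0.36 for N2-C9 at the transition state and a bond order of 0.42 for C9-Br6. Both reactants are drawn neutral, and the products are a cation and an anion. Which partner gives up charge at the transition state? In the computed structure, the substrate has given up charge at the saddle point, and the allyl bromide has taken up charge at the transition state.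

How high is the step? For the energies, numbers mean gas-phase electronic energy, measured from the separated molecules, except where stated. OrbMol v2 (a neural network potential) produced the coordinates and energies. The calculation assigns this step a 28.5 kcal/mol barrier. The barrier belongs to a single starting conformer. The potential mimics ωB97M-V with def2-TZVPD.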